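`CCC[C:6](/[CH:11]=[CH:9]\[CH:10]=[CH:7]/[CH:8]=[CH2:5])=[CH2:2]`

A: Both reacting atoms are methylene ends: C2 sits on C6, which carries the propyl chain, and C5 sits on C8, which bears a single hydrogen. The drawing is `CCC[C:6](/[CH:11]=[CH:9]\[CH:10]=[CH:7]/[CH:8]=[CH2:5])=[CH2:2]>>CCC/[C:6]1=[CH:11]/[CH:9]=[CH:10]\[CH:7]=[CH:8]/[CH2:5][CH2:2]1`.

B: What has to change?

A: C5-C2 forms. C6-C2 drops to a single bond, and C11-C6 rises to a double bond. C9-C11 drops to a single bond, and C10-C9 rises to a double bond. C7-C10 and C5-C8 drop to single bonds, and C8-C7 rises to a double bond. The product is an eight-membered ring that keeps the propyl chain.

B: So one new bond, and the double bonds shift along the chain. How high is the saddle point on the way to that ring, and does its height stay one number once the kind of energy or the zero changes?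

A: As drawn, from left to right, this step is an 8 pi electrocyclic ring closure of an octatetraene. The barrier is counted from the lowest conformer of the tetraene; the reactant end of the computed path is a coiled form of the chain that lies above that conformer, so a height counted from that end is smaller and is not the barrier of the reaction.

B: Then fix the convention before any height.

A: Unless something else is named, an energy here is an electronic energy at ωB97M-V/def2-TZVP on geometries from B3LYP-D3(BJ)/def2-SVP in the gas phase and a barrier is counted from the reactant at its lowest located minimum.

B: How high is it on that count?

A: The calculation gives a barrier of 13.4 kcal/mol above the reactant at its lowest located minimum, in electronic energy at ωB97M-V/def2-TZVP//B3LYP-D3(BJ)/def2-SVP in the gas phase.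

B: What does zero-point energy do to that?

A: Zero-point energy is the vibrational energy that a molecule holds even in its lowest vibrational state. With that term the step has a barrier of 13.6 kcal/mol above the reactant at its lowest located minimum, in electronic energy with zero-point energy at ωB97M-V/def2-TZVP//B3LYP-D3(BJ)/def2-SVP in the gas phase. Going from electronic energy to electronic energy with zero-point energy at B3LYP-D3(BJ)/def2-SVP in the gas phase moves the barrier, counted from the reactant at its lowest located minimum, by 0.2 kcal/mol: the two values count as about the same.

B: And enthalpy?

A: The step has a barrier of 12.8 kcal/mol above the reactant at its lowest located minimum, in enthalpy at ωB97M-V/def2-TZVP//B3LYP-D3(BJ)/def2-SVP in the gas phase. Going from electronic energy to enthalpy at B3LYP-D3(BJ)/def2-SVP in the gas phase moves the barrier, counted from the reactant at its lowest located minimum, by 0.6 kcal/mol: the two values count as about the same.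

B: Now free energy.

A: The harmonic treatment has a barrier of 15.2 kcal/mol above the reactant at its lowest located minimum, in free energy (harmonic, 1 atm) at ωB97M-V/def2-TZVP//B3LYP-D3(BJ)/def2-SVP in the gas phase. Going from electronic energy to free energy (harmonic, 1 atm) at B3LYP-D3(BJ)/def2-SVP in the gas phase raises the barrier, counted from the reactant at its lowest located minimum, by 1.8 kcal/mol.

B: What happens with the low modes?

A: The Grimme treatment has a barrier of 14.8 kcal/mol above the reactant at its lowest located minimum, in free energy (low modes after Grimme, 1 atm) at ωB97M-V/def2-TZVP//B3LYP-D3(BJ)/def2-SVP in the gas phase. Going from electronic energy to free energy (low modes after Grimme, 1 atm) at B3LYP-D3(BJ)/def2-SVP in the gas phase raises the barrier, counted from the reactant at its lowest located minimum, by 1.4 kcal/mol.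

B: And the standard state?

A: At the other standard state the harmonic treatment has a barrier of 15.2 kcal/mol above the reactant at its lowest located minimum, in free energy (harmonic, 1 M) at ωB97M-V/def2-TZVP//B3LYP-D3(BJ)/def2-SVP in the gas phase. The Grimme treatment there has a barrier of 14.8 kcal/mol above the reactant at its lowest located minimum, in free energy (low modes after Grimme, 1 M) at ωB97M-V/def2-TZVP//B3LYP-D3(BJ)/def2-SVP in the gas phase.

B: Which other starting point is there for the count?

A: The minimum at the reactant end of the path is a starting point of its own. Counted from there, the step has a barrier of 5.4 kcal/mol above the minimum at the reactant end of the path, in electronic energy at ωB97M-V/def2-TZVP//B3LYP-D3(BJ)/def2-SVP in the gas phase.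

B: Where does the step lead?

A: The calculation finds a reaction energy of -22.6 kcal/mol between the minima at the two ends of the path, in electronic energy at B3LYP-D3(BJ)/def2-SVP in the gas phase. The computed step has a reaction energy of -25.1 kcal/mol between the minima at the two ends of the path, in electronic energy at ωB97M-V/def2-TZVP//B3LYP-D3(BJ)/def2-SVP in the gas phase.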